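What the forecaster had in hand was limited to the structures, the bonds that change, the level, the medium and what was asked; every energy, length and bond order of the calculation lay out of its sight. Partner A is `[H]/N=[C:5]1\C[CH:8]1[NH:6]C`, which bears H6, C5, N6 and C8, and partner B is `[CH2:9]=[NH:2]`, which bears N2 and C9. Partner A holds a three-membered ring of C5, C8 and a methylene carbon. C5 carries an imine nitrogen outside the ring, and C8 carries N6, which bears a methyl group and H6. Partner B has a double bond between C9 and N2. Two bonds form, C9-C5 and N2-H6, and two break, C5-C8 and N6-H6. C8-N6 rises to a double bond and C9-N2 drops to a single bond. The reacting atoms C9, C5, C8, N6, H6 and N2 form a ring of six atoms at the transition state. In the drawn product the methylene carbon still joins C5 to C8, now in an open chain. What the structures leave open is the height of the barrier and the look of the transition state.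

The forecaster reasoned that the methylamino group on C8 and the imine carbon C5 would polarise and weaken C5-C8. It expected the opening of the ring to release much energy. It thought that the passage of H6 between two nitrogens would be easy. The forecaster judged that partner B would approach C5 at little cost. The forecaster argued that a concerted reorganisation of six atoms would still demand real work. The forecaster judged the barrier from this balance. The forecaster expected an early transition state because the step should release much energy. The forming C9-C5 bond should then still be long, and H6 should have moved only part way along N6-H6.

The calculation takes up these questions in turn. For the energies, what follows is electronic energy at ωB97M-V/def2-TZVP on geometries from B3LYP-D3(BJ)/def2-SVP in the gas phase wherever nothing else is named, with each barrier counted from the complex of the two partners. Across the whole step, the calculation finds a reaction energy in electronic energy between the minima at the two ends of the path at ωB97M-V/def2-TZVP//B3LYP-D3(BJ)/def2-SVP in the gas phase that comes to -46.4 kcal/mol. The climb to the saddle point, compared at three levels, is the next question. The barrier in electronic energy above the complex of the two partners in the gas phase, always with the saddle point and the minima on both sides as optimised at B3LYP-D3(BJ)/def2-SVP, comes to 33.3 kcal/mol at B3LYP-D3(BJ)/def2-SVP, 38.5 kcal/mol at M06-2X/def2-TZVP and 39.8 kcal/mol at ωB97M-V/def2-TZVP. The blind forecast of 23.0 kcal/mol for the barrier in electronic energy above the complex of the two partners at ωB97M-V/def2-TZVP//B3LYP-D3(BJ)/def2-SVP in the gas phase lies 16.8 kcal/mol under the calculated value.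

The two partners can then be examined apart, each in the shape it takes at the saddle point. The electronic distortion energy of partner A at B3LYP-D3(BJ)/def2-SVP in the gas phase, 41.3 kcal/mol, is larger than that of partner B, 6.9 kcal/mol. Set against this stands an electronic interaction energy of -23.0 kcal/mol between the two distorted partners at the transition state at B3LYP-D3(BJ)/def2-SVP in the gas phase. Among the frontier orbitals, the gap from the HOMO of partner A to the LUMO of partner B at B3LYP-D3(BJ)/def2-SVP, 5.3 eV, is smaller than the gap from the HOMO of partner B to the LUMO of partner A at B3LYP-D3(BJ)/def2-SVP, 6.8 eV.

Geometry comes next, bond by bond, beginning with the contact between the two partners. Between them the optimised structures have C9-C5 measuring 1.53 Å at the product end of the path and C9-C5 measuring 2.10 Å at the transition state. The forecast of 2.20 Å for C9-C5 is 0.10 Å longer than the calculated value and counts as a hit. The hydrogen comes next. H6 starts out with N6-H6 measuring 1.03 Å at the reactant end of the path, and next comes N6-H6 measuring 1.08 Å at the transition state. The forecast of 1.20 Å for N6-H6 is 0.12 Å longer than the calculated value. Two bonds of the six-membered array remain. In the three-membered ring, the structures give C5-C8 measuring 1.47 Å at the reactant end of the path and then C5-C8 measuring 1.85 Å at the transition state. Around N2 the path offers N2-H6 measuring 1.64 Å and N2-H6 measuring 1.02 Å at the product end of the path.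

Lengths of bonds between different atoms are hard to set on one scale, and bond orders serve that purpose here. To follow the electrons' reorganisation, bond orders are Wiberg bond orders in the IAO basis, at B3LYP-D3(BJ)/def2-SVP. On the forming side, the bond order of N2-H6 at the transition state, 0.20, is smaller than that of C9-C5, 0.38. On the breaking side, the bond order of N6-H6 at the transition state, 0.69, is larger than that of C5-C8, 0.47. The two bonds that change their order carry a C8-N6 bond order of 1.39 at the transition state and a C9-N2 bond order of 1.57. Each bond can also be placed between its two ends. C9-C5 has made 39% of its change in bond order, and N2-H6 has made 17% of its change in bond order. C5-C8 has made 52% of its change in bond order, while N6-H6 has made 19% of its change in bond order. Along the path the bonds change in one stage, and along the path N6-H6 and N2-H6 change together. On average the four forming and breaking bonds stand at 32% of their change in bond order at the transition state, with a synchronicity of 0.71 at the transition state. The blind forecast that the transition state would be early holds: the saddle point is early.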